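What sits at the reacting atoms of `C=[C:6]1[O:4][C:8](=O)[C@@:1]1(C)c1ccccn1>>C=[C:6]=[C:1](C)c1ccccn1.O=[C:8]=[O:4]`? The reactant is built on a four-membered ring of C1, C6, O4 and C8. C1 is a quaternary ring carbon that bears a methyl group and a pyridine ring, joined through the pyridine carbon next to the nitrogen. C6 bears an exocyclic methylene group, C8 bears an exocyclic carbonyl oxygen, and O4 is the ring oxygen between C6 and C8.

The step drawn here, read from left to right, is a loss of carbon dioxide from a 4-alkylidene beta-lactone to an allene.

Which bonds change between these atoms? Two ring bonds break, C1-C8 and O4-C6, and they lie opposite each other in the ring. C1-C6 rises to a double bond. C8-O4 rises to a double bond as well. One molecule gives two.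

What is new in the two products? In `C=[C:6]=[C:1](C)c1ccccn1`, C6 has two neighbours, both doubly bonded, one of them C1 through the new double bond. C1, a stereocentre as drawn in the reactant, now has three neighbours. In `O=[C:8]=[O:4]`, C8 has two neighbours, O4 and the former carbonyl oxygen, each joined to it by a double bond.

In this class one molecule passes through the saddle point; its barriers here are measured from the reactant at its lowest located minimum, at B3LYP-D3(BJ)/def2-SVP, on that level's own geometries and harmonic frequencies, the gas ideal at 1 atm, 298.15 K. Three terms lead from the electronic barrier to the free energy of activation: zero-point energy, thermal enthalpy, and minus the temperature times the entropy, each as a change. A correction of -4.0 kcal/mol leads from this step's barrier of 47.6 kcal/mol in electronic energy to 43.6 kcal/mol in free energy. By itself the entropy term is -1.4 kcal/mol: on one molecule's way to the saddle point, translation and nearly all rotation stay as they were.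

In the 60 steps counted for this class the median correction is -3.9 kcal/mol, four in five from -4.5 kcal/mol to -3.1 kcal/mol; this step's correction lies inside that range. For a further step of the class: its electronic barrier less 3.9 kcal/mol, margin 0.8 kcal/mol: enough in at least four of five counted steps. Here: 43.7 kcal/mol with the median correction, 43.6 kcal/mol by the calculation: 0.1 kcal/mol apart, inside the margin.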